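`N#Cc1ccc([N:7]=[N+:3]=[N-:4])cc1.COC[CH:8]=[CH2:2]`

Two groups stand at the reacting atoms as drawn: a phenyl ring on N7 of the azide `N#Cc1ccc([N:7]=[N+:3]=[N-:4])cc1`, with a cyano group para to N7 on that ring, and a methoxymethyl group on C8 of the alkene `COC[CH:8]=[CH2:2]`. The product is `COC[C@@H:8]1[N:7](c2ccc(C#N)cc2)[N:3]=[N:4][CH2:2]1`.

As drawn, from left to right, this step is a 1,3-dipolar cycloaddition of an azide to an alkene.

The azide is a chain of three nitrogen atoms with N3 in the middle and N4 at the free end; N3 carries a formal positive charge and N4 a formal negative charge. In the alkene, C2 is a terminal methylene carbon, and C8 bears one hydrogen beside its methoxymethyl group. The two molecules of the left side are one molecule on the right, and its new ring is five-membered, made of the three nitrogen atoms and the two alkene carbons. N7-C8 is a new bond, joining the two atoms that bear groups. N4-C2 is the other new bond, joining the two atoms that bear no group beyond hydrogen. No connection between atoms is lost outright: C8-C2 drops to a single bond, and N7-N3 drops to a single bond. Both formal charges of the azide are absent from the product as drawn. N7 ends up with three single bonds, to the phenyl ring, to N3 and to C8. C8 is drawn with a defined configuration, and it is the one stereocentre of the product.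

Both levels are run on one set of geometries, from B3LYP-D3(BJ)/def2-SVP; each reaction energy is taken between the separate, relaxed molecules of the two sides; all energies are electronic energies in the gas phase.

For this step the calculation gives a reaction energy of -31.0 kcal/mol at B3LYP-D3(BJ)/def2-SVP and of -24.5 kcal/mol at B3LYP-D3(BJ)/def2-TZVP: the reaction energy shifts by +6.5 kcal/mol.

For this class (636 counted steps), the shift has its median at +6.8 kcal/mol; +6.1 kcal/mol to +8.1 kcal/mol holds eight of ten; among those counted, this step lies inside that span.

For a further step in this class, the estimate of the reaction energy at B3LYP-D3(BJ)/def2-TZVP is the value at B3LYP-D3(BJ)/def2-SVP plus 6.8 kcal/mol, with a margin of 1.3 kcal/mol, that span's farthest reach from its median; what the margin covers is the shift's spread among the counted steps, not the error of either level.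

Applied to this step, the rule turns -31.0 kcal/mol into -24.2 kcal/mol (plus 6.8 kcal/mol); at B3LYP-D3(BJ)/def2-TZVP the calculation gives -24.5 kcal/mol; the difference, 0.3 kcal/mol, is inside the margin.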